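`Br[c:9]1[n:8][n:10][cH:6][n:11][n:5]1.CO[C:2]#[CH:1]>>CO[C:2]1=[CH:1][C@:9]2(Br)[N:8]=[N:10][C@H:6]1[N:11]=[N:5]2`

`Brc1ccc(-[c:9]2[n:8][n:10][cH:6][n:11][n:5]2)cc1.CO[C:2]#[CH:1]>>CO[C:2]1=[CH:1][C@:9]2(c3ccc(Br)cc3)[N:8]=[N:10][C@H:6]1[N:11]=[N:5]2`

The pair shown is made of two reactions of a single class: each time, from left to right as drawn, a Diels-Alder reaction of an azine with an alkyne.

The bromo member and the 4-bromophenyl member share one alkyne on the left-hand side, methoxyacetylene: C1 carries hydrogen, C2 carries the methoxy group, and C1-C2 is a triple bond. Each also has on that side a six-membered ring of two carbon and four nitrogen atoms, running C9, N8, N10, C6, N11, N5 and closing back to C9, with hydrogen on C6. The right-hand side of each reaction is a single bicyclic molecule, in which three bridges of two atoms link C9 and C6: N8 and N10, N5 and N11, C1 and C2. Two bonds are new on that side: C9-C1 and C6-C2 form. No pair of atoms bonded on the left-hand side is parted on the right-hand side. C1-C2 drops to a double bond. N5-N11 and N8-N10 each rise to a double bond, and C9-N5, C9-N8, N11-C6 and N10-C6 each drop to a single bond. The one group that is changed sits on C9 on both sides of both reactions, and C9 is an atom whose bonds change: a ring atom on the left, the end of the new C9-C1 bond on the right. In the bromo member the group is a bromine atom bonded directly to C9. In the 4-bromophenyl member it is a benzene ring bonded to C9 through one ring carbon, with the bromine atom on the opposite ring carbon, five bonds from C9.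

Reaction energies are ranked with their signs, the more negative being the lower, and not ranked at 1.0 kcal/mol or less apart; for both members the reaction energy is taken between the separate, relaxed molecules of the two sides, right-hand side less left-hand side; neither the kind of energy nor the medium changes: each number is an electronic reaction energy in the gas phase; the four numbers rest on the structures optimised at B3LYP-D3(BJ)/def2-SVP.

At B3LYP-D3(BJ)/def2-SVP the bromo member shows a reaction energy of -48.3 kcal/mol, the 4-bromophenyl member one of -43.2 kcal/mol: the bromo member is lower in reaction energy by 5.1 kcal/mol.

For the reaction energy at ωB97M-V/def2-TZVP the calculation returns -49.8 kcal/mol for the bromo member and -46.1 kcal/mol for the 4-bromophenyl member: a difference of 3.7 kcal/mol, and the bromo member lies lower.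

Run the 4-bromophenyl member's reaction forwards and the bromo member's backwards, on paper: the energy of that exchange is the 4-bromophenyl member's reaction energy less the bromo member's.

Putting ωB97M-V/def2-TZVP in place of B3LYP-D3(BJ)/def2-SVP shifts the bromo member's reaction energy by -1.5 kcal/mol and the 4-bromophenyl member's by -2.9 kcal/mol; that takes the difference from +5.1 kcal/mol to +3.7 kcal/mol: a change of 1.4 kcal/mol.

For this class the count runs over 100 pairs, which draw on 84 reactions: by size, reaction energies shift by 1.0 kcal/mol in the median and differences change by 0.9 kcal/mol; eight in ten differences change by no more than 1.2 kcal/mol; a lower member is named at B3LYP-D3(BJ)/def2-SVP in 82 pairs; at ωB97M-V/def2-TZVP that member stays lower in 71, gives way in none, and the call is too close in 11; the pairs counted for the class include this pair.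

If a further pair from the class is to be judged, estimate the difference at ωB97M-V/def2-TZVP by the one at B3LYP-D3(BJ)/def2-SVP; eight times out of ten the two lie within 1.2 kcal/mol; in 71 of the 82 ranked pairs the lower member stays the same; single reaction energies are shifted more, but less than twice as much: 1.0 kcal/mol against 0.9 kcal/mol in the median; whether either level is right in itself, these counts do not say.

For this pair the rule is off by 1.4 kcal/mol, a miss outside the 1.2 kcal/mol that covers eight pairs in ten; the bromo member stays the lower member, at B3LYP-D3(BJ)/def2-SVP and at ωB97M-V/def2-TZVP.

How often such an estimate holds was counted on some computed cases of the class; for further cases it may hold less often.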